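`C[C:5](=[O:4])[O:7][C@:1](C)(C=O)[CH3:2]`

Four groups sit on C1 of the ester `C[C:5](=[O:4])[O:7][C:1](C)([CH3:2])C=O`: a methyl group, a formyl group, the methyl carbon C2 and the ester oxygen O7. The acyl side is an acetate: C5 bears a methyl group, the carbonyl oxygen O4 and O7. The step as drawn is `C[C:5](=[O:4])[O:7][C@:1](C)(C=O)[CH3:2]>>C[C:5]([OH:4])=[O:7].C[C:1](C=O)=[CH2:2]`. As drawn, from left to right, this step is an ester pyrolysis (syn elimination of an acid from a carboxylic or carbonic ester). The right-hand side holds two separate molecules, acetic acid `C[C:5](=[O:7])[OH:4]` and the aldehyde methacrolein `[CH2:2]=[C:1](C)C=O`. H2 passes from C2 to O4: H2-O4 is the new bond, and H2-C2 is lost. C1-O7 breaks, which parts the acetate unit from the carbon skeleton. C2-C1 rises to a double bond, with C2 as a methylene end in the product. In the acid O7-C5 rises to a double bond, C5-O4 drops to a single bond, and O4 carries the former H2. The reacting atoms H2, O4, C5, O7, C1 and C2 form a ring of six atoms at the transition state. The two levels differ in how the energy is computed, not in the structures: the geometries are those of B3LYP-D3(BJ)/def2-SVP; a reaction energy is the difference between the separate, relaxed molecules of the two sides; all energies are electronic energies in the gas phase. At B3LYP-D3(BJ)/def2-SVP this step's reaction energy is 16.4 kcal/mol; at B3LYP-D3(BJ)/def2-TZVP it is 10.9 kcal/mol: a shift of -5.5 kcal/mol. Within the class, over 220 counted steps, the median shift is -5.3 kcal/mol and eight of ten fall between -6.3 kcal/mol and -4.7 kcal/mol; among those counted, this step lies inside that span. For a further step of this class, take 5.3 kcal/mol off the value at B3LYP-D3(BJ)/def2-SVP, and the result estimates that step's reaction energy at B3LYP-D3(BJ)/def2-TZVP, allowing 1.0 kcal/mol (how far that span reaches from its median); it is the shift's spread that the margin measures: how near either level comes to the true value is another matter. On this step: 16.4 kcal/mol less 5.3 kcal/mol gives 11.1 kcal/mol; at B3LYP-D3(BJ)/def2-TZVP the calculation gives 10.9 kcal/mol; the two values lie 0.2 kcal/mol apart, inside the margin.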